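The question is how high the barrier of the step `CCC[C:4]#[N+:8][S-:3].COC(=O)O[CH:5]=[CH2:1]>>CCC[C:4]1=[N:8][S:3][CH2:1][C@H:5]1OC(=O)OC` stands, and from where it is counted. On the left, C4 carries the propyl chain and is triple-bonded to N8, which bears the positive charge and is bonded to S3, which bears the negative one. The other molecule has a carbonate oxygen on C5, and C1 beside it is a bare methylene end. As drawn, from left to right, this step is a 1,3-dipolar cycloaddition of a nitrile sulfide to an alkene. C4-C5 and S3-C1 form as new bonds, C4-N8 drops to a double bond and C5-C1 drops to a single bond. The product holds a five-membered ring carrying the propyl chain and the carbonate group.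

From the structures one would expect the nitrile sulfide to be an unstable, high-energy dipole with frontier orbitals close in energy to those of the alkene. The forecaster reasoned that the saddle point should come early and with little distortion. The forecaster judged that the carbonate should activate the alkene only in part, but that the dipole should be reactive enough for a fast reaction. The forecaster expected a strongly exothermic step, with two pi bonds traded for two sigma bonds and the charge-separated dipole relieved into a neutral ring.

Now the barrier itself. The level is ωB97M-V/def2-TZVP//B3LYP-D3(BJ)/def2-SVP in the gas phase and the energies are given in electronic energy, unless something else is named; a barrier is counted from the separated molecules. The calculation gives a 10.7 kcal/mol barrier in electronic energy above the separated molecules at ωB97M-V/def2-TZVP//B3LYP-D3(BJ)/def2-SVP in the gas phase. The blind forecast of 11.0 kcal/mol for the barrier in electronic energy above the separated molecules at ωB97M-V/def2-TZVP//B3LYP-D3(BJ)/def2-SVP in the gas phase was 0.3 kcal/mol too high, which counts as a hit.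

The same climb can also be quoted as a 17.7 kcal/mol barrier in electronic energy above the complex of the two partners at ωB97M-V/def2-TZVP//B3LYP-D3(BJ)/def2-SVP in the gas phase. Counted from the complex of the two partners the barrier in electronic energy at B3LYP-D3(BJ)/def2-SVP in the gas phase is 9.4 kcal/mol higher than counted from the separated molecules. Keep basis-set superposition in mind: with a double-zeta basis, partners that sit close use each other's basis functions, so the complex and the saddle point both come out a few kcal/mol too low relative to the separated molecules.

What does the choice of method do to the number when the structures stay fixed? Keeping the structures of the saddle point and of the minima on both sides as B3LYP-D3(BJ)/def2-SVP gave them, the barrier in electronic energy above the separated molecules in the gas phase is 5.5 kcal/mol at B3LYP-D3(BJ)/def2-SVP, 14.3 kcal/mol at B3LYP/6-31G(d), 12.3 kcal/mol at M06-2X/def2-TZVP and 10.7 kcal/mol at ωB97M-V/def2-TZVP. Set against B3LYP-D3(BJ)/def2-SVP, B3LYP/6-31G(d)//B3LYP-D3(BJ)/def2-SVP raises the barrier, counted from the separated molecules, by 8.8 kcal/mol, both in electronic energy in the gas phase. Set against B3LYP-D3(BJ)/def2-SVP, M06-2X/def2-TZVP//B3LYP-D3(BJ)/def2-SVP raises the barrier, counted from the separated molecules, by 6.7 kcal/mol, both in electronic energy in the gas phase.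

Last comes where the step leads. The step delivers a -49.0 kcal/mol reaction energy in electronic energy between the separate, relaxed molecules of the two sides at ωB97M-V/def2-TZVP//B3LYP-D3(BJ)/def2-SVP in the gas phase. The blind forecast of -52.0 kcal/mol for the reaction energy in electronic energy between the separate, relaxed molecules of the two sides at ωB97M-V/def2-TZVP//B3LYP-D3(BJ)/def2-SVP in the gas phase was 3.0 kcal/mol too low. The path itself shows a -41.6 kcal/mol reaction energy in electronic energy between the minima at the two ends of the path at ωB97M-V/def2-TZVP//B3LYP-D3(BJ)/def2-SVP in the gas phase. The same two minima carry a -32.5 kcal/mol reaction energy in electronic energy between the minima at the two ends of the path at B3LYP-D3(BJ)/def2-SVP in the gas phase.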